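What number should I quote as the barrier of this step, when one saddle point can be given several values?

Start with the drawing: `F/[C:3](=[CH:4]\CCCC[CH:9]=[CH2:7])[CH:1]=[CH2:8]>>F[C:3]1=[CH:1][CH2:8][CH2:7][C@@H:9]2CCCC[C@@H:4]21`. A fluorine atom sits on C3, which is bonded to C4 and to C1. C1 carries the vinyl end C8, and C4 carries a chain of four methylene groups that ends at C9, the inner carbon of the terminal alkene C9-C7. C4-C9 forms and C8-C7 forms, while C3-C1 rises to a double bond. C4-C3 drops to a single bond, C1-C8 drops to a single bond and C9-C7 drops to a single bond. As drawn, from left to right, this step is an intramolecular Diels-Alder reaction. The two rings of the product meet at C4-C9, and the saddle point has that fusion cis.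

The forecaster reasoned that the fluorine on C3 would perturb the diene only slightly. The forecaster expected no strong electronic push from the unactivated terminal alkene. The forecaster judged that the tether would be long enough to reach. The forecaster concluded that the step would need the barrier of a simple diene meeting an unactivated alkene. The forecaster also reasoned that converting two pi bonds into two sigma bonds should make the step exothermic.

Now we need a convention. The setting, unless another is named: electronic energy, ωB97M-V/def2-TZVP//B3LYP-D3(BJ)/def2-SVP, the gas phase, with a barrier measured from the reactant at its lowest located minimum. The calculation gives a 26.3 kcal/mol barrier in electronic energy above the reactant at its lowest located minimum at ωB97M-V/def2-TZVP//B3LYP-D3(BJ)/def2-SVP in the gas phase. The blind forecast of 24.0 kcal/mol for the barrier in electronic energy above the reactant at its lowest located minimum at ωB97M-V/def2-TZVP//B3LYP-D3(BJ)/def2-SVP in the gas phase proved 2.3 kcal/mol too low.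

Let us walk through the kinds of energy, starting from that bare electronic figure. Zero-point energy brings us to a 27.3 kcal/mol barrier in electronic energy with zero-point energy above the reactant at its lowest located minimum at ωB97M-V/def2-TZVP//B3LYP-D3(BJ)/def2-SVP in the gas phase. Enthalpy then offers a 25.7 kcal/mol barrier in enthalpy above the reactant at its lowest located minimum at ωB97M-V/def2-TZVP//B3LYP-D3(BJ)/def2-SVP in the gas phase. Free energy comes next, as a 31.3 kcal/mol barrier in free energy (harmonic, 1 atm) above the reactant at its lowest located minimum at ωB97M-V/def2-TZVP//B3LYP-D3(BJ)/def2-SVP in the gas phase. A separate treatment of the low modes gives a 29.9 kcal/mol barrier in free energy (low modes after Grimme, 1 atm) above the reactant at its lowest located minimum at ωB97M-V/def2-TZVP//B3LYP-D3(BJ)/def2-SVP in the gas phase.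

The standard state of a free energy for a dissolved species is the reference concentration at which each species is counted. Changing that reference leaves us with a 31.3 kcal/mol barrier in free energy (harmonic, 1 M) above the reactant at its lowest located minimum at ωB97M-V/def2-TZVP//B3LYP-D3(BJ)/def2-SVP in the gas phase. The low-mode treatment, on the same reference, stands at a 29.9 kcal/mol barrier in free energy (low modes after Grimme, 1 M) above the reactant at its lowest located minimum at ωB97M-V/def2-TZVP//B3LYP-D3(BJ)/def2-SVP in the gas phase.

Now hold the structures still and change the level. Keeping the structures of the saddle point and of the minima on both sides as B3LYP-D3(BJ)/def2-SVP gave them, the barrier in electronic energy above the reactant at its lowest located minimum in the gas phase is 20.2 kcal/mol at B3LYP-D3(BJ)/def2-SVP, 27.8 kcal/mol at B3LYP/6-31G(d), 23.8 kcal/mol at ωB97X-D/def2-SVP and 26.3 kcal/mol at ωB97M-V/def2-TZVP. Two of these can be set against the geometry's own level. Set against B3LYP-D3(BJ)/def2-SVP, B3LYP/6-31G(d)//B3LYP-D3(BJ)/def2-SVP raises the barrier, counted from the reactant at its lowest located minimum, by 7.6 kcal/mol; both barriers are in electronic energy in the gas phase. Likewise, set against B3LYP-D3(BJ)/def2-SVP, ωB97X-D/def2-SVP//B3LYP-D3(BJ)/def2-SVP raises the barrier, counted from the reactant at its lowest located minimum, by 3.6 kcal/mol; both barriers are in electronic energy in the gas phase.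

Last comes the medium, beginning with one solvent under two models. Going from the gas phase to a conductor-like polarizable continuum model of acetonitrile at B3LYP-D3(BJ)/def2-SVP, in electronic energy, moves the barrier, counted from the reactant at its lowest located minimum, by 0.7 kcal/mol: the two values count as about the same. With its second model, going from the gas phase to the SMD (solvation model based on density) continuum model of acetonitrile at B3LYP-D3(BJ)/def2-SVP, in electronic energy, moves the barrier, counted from the reactant at its lowest located minimum, by 0.2 kcal/mol: the two values count as about the same. The other solvent is next. Going from the gas phase to a conductor-like polarizable continuum model of toluene at B3LYP-D3(BJ)/def2-SVP, in electronic energy, moves the barrier, counted from the reactant at its lowest located minimum, by 0.4 kcal/mol: the two values count as about the same. Under its second model, going from the gas phase to the SMD (solvation model based on density) continuum model of toluene at B3LYP-D3(BJ)/def2-SVP, in electronic energy, moves the barrier, counted from the reactant at its lowest located minimum, by 0.1 kcal/mol: the two values count as about the same.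

And where does the step lead? The path ends with a reaction energy of -44.4 kcal/mol in electronic energy between the minima at the two ends of the path at ωB97M-V/def2-TZVP//B3LYP-D3(BJ)/def2-SVP in the gas phase. The geometry's own level has a reaction energy of -42.3 kcal/mol in electronic energy between the minima at the two ends of the path at B3LYP-D3(BJ)/def2-SVP in the gas phase. The calculation also has a reaction energy of -43.6 kcal/mol in electronic energy between the reactant and the product, each at its lowest located minimum at ωB97M-V/def2-TZVP//B3LYP-D3(BJ)/def2-SVP in the gas phase. The blind forecast of -40.0 kcal/mol for the reaction energy in electronic energy between the reactant and the product, each at its lowest located minimum at ωB97M-V/def2-TZVP//B3LYP-D3(BJ)/def2-SVP in the gas phase proved 3.6 kcal/mol too high.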